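`CC(C)C[C:3]1=[CH:7][CH:8]=[CH:4][C@:2]1(C)[CH:5]=O`

The reactant is a ring of five carbons with two double bonds, C3=C7 and C8=C4. C2 is the one ring carbon with four bonds to carbon: it joins C3 and C4 in the ring and carries a methyl group and a formyl group, whose carbon is C5. Its neighbour C3 carries an isobutyl group. The step as drawn is `CC(C)C[C:3]1=[CH:7][CH:8]=[CH:4][C@:2]1(C)[CH:5]=O>>CC(C)C[C@@:3]1([CH:5]=O)[CH:7]=[CH:8][CH:4]=[C:2]1C`.

Reading the two sides against each other, C5-C3 forms and C5-C2 breaks. C2-C4 rises to a double bond, and so does C7-C8, while C3-C7 and C8-C4 each drop to a single bond. The methyl group stays on C2 and the isobutyl group stays on C3, which now also bears the formyl group.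

The step drawn here, read from left to right, is a [1,5]-sigmatropic shift of an acyl group around a cyclopentadiene ring.

The saddle point and the minima on both sides were optimised at B3LYP-D3(BJ)/def2-SVP in the gas phase, and each further level is a single point on those structures. How high is the barrier at each level, and how far apart do the values lie? What energy separates two isomers that differ in the position of their substituents on the ring?

Energies are given in electronic energy at B3LYP-D3(BJ)/def2-SVP in the gas phase and a barrier is counted from the reactant at its lowest located minimum, unless something else is named. For the passage of the formyl group from C2 to C3, the calculation arrives at a barrier of 12.8 kcal/mol at B3LYP-D3(BJ)/def2-SVP in the gas phase, in electronic energy, above the reactant at its lowest located minimum. A single point at a second level gives a barrier of 10.3 kcal/mol at PBE0-D3(BJ)/def2-TZVP//B3LYP-D3(BJ)/def2-SVP in the gas phase, in electronic energy, above the reactant at its lowest located minimum. The remaining single point gives a barrier of 13.5 kcal/mol at ωB97X-D/def2-SVP//B3LYP-D3(BJ)/def2-SVP in the gas phase, in electronic energy, above the reactant at its lowest located minimum.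

Now the two ends of the step. Between the isomer with the formyl group on C2 and the isomer with it on C3, the optimised structures give a -0.1 kcal/mol reaction energy at B3LYP-D3(BJ)/def2-SVP in the gas phase, in electronic energy, between the reactant and the product, each at its lowest located minimum. The second level yields a 0.1 kcal/mol reaction energy at PBE0-D3(BJ)/def2-TZVP//B3LYP-D3(BJ)/def2-SVP in the gas phase, in electronic energy, between the reactant and the product, each at its lowest located minimum. From the remaining single point comes a -0.2 kcal/mol reaction energy at ωB97X-D/def2-SVP//B3LYP-D3(BJ)/def2-SVP in the gas phase, in electronic energy, between the reactant and the product, each at its lowest located minimum.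

What separates each single-point barrier from the one at the level of the optimisation? For the second level, in electronic energy in the gas phase, the change from B3LYP-D3(BJ)/def2-SVP to PBE0-D3(BJ)/def2-TZVP//B3LYP-D3(BJ)/def2-SVP lowers the barrier, counted from the reactant at its lowest located minimum, by 2.5 kcal/mol. For the remaining single point, in electronic energy in the gas phase, the change from B3LYP-D3(BJ)/def2-SVP to ωB97X-D/def2-SVP//B3LYP-D3(BJ)/def2-SVP moves the barrier, counted from the reactant at its lowest located minimum, by 0.7 kcal/mol: the two values count as about the same.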